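`CC[S@:5](=O)c1c(F)c(F)c(F)c(F)c1F.FC(F)(F)[C:1](=[O:4])[O:7][OH:2]`

Notes to self on this one. The bonds to make are S5-O2 and H2-O4, the bonds to break are O2-H2 and O2-O7, and the whole change is drawn as `CC[S@:5](=O)c1c(F)c(F)c(F)c(F)c1F.FC(F)(F)[C:1](=[O:4])[O:7][OH:2]>>CC[S:5](=O)(c1c(F)c(F)c(F)c(F)c1F)=[O:2].FC(F)(F)[C:1]([OH:4])=[O:7]`.

The sulfoxide `CC[S@:5](=O)c1c(F)c(F)c(F)c(F)c1F` has an ethyl group, one oxygen on sulfur and a six-membered carbon ring bearing five fluorines. S5 is that sulfur, and it keeps its ethyl group, its ring and its oxygen. The peracid `[O:4]=[C:1]([O:7][OH:2])C(F)(F)F` has a trifluoromethyl group on C1, a double bond from C1 to O4 and a single bond from C1 to O7. The chain runs C1, O7, O2, H2, so O2 is the oxygen that S5 has to pick up, and H2 is bonded to that same oxygen. On the right, S5 carries two oxygens, O2 among them, in `CC[S:5](=O)(=[O:2])c1c(F)c(F)c(F)c(F)c1F`, and the former H2 is on O4 in `[O:7]=[C:1]([OH:4])C(F)(F)F`. There O2 is bonded to S5 alone and O7 to C1 alone. In the drawing O7-C1 rises to a double bond and C1-O4 drops to a single bond. Nothing in the ethyl group, the ring or the trifluoromethyl group changes in the drawing.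

The step drawn here, read from left to right, is an oxidation of a sulfoxide to a sulfone by a peracid. The barrier is computed for the neutral sulfoxide and the neutral peracid in the gas phase, so it gives no rate, and this step alone does not show how a sulfoxide compares with its sulfide.

Ground rules for these notes: here the level is B3LYP-D3(BJ)/def2-SVP in the gas phase, energies are told in electronic energy and a barrier is measured from the complex of the two partners, save where something else is named. For the bonds, bond orders are Wiberg bond orders in the IAO basis.

The distance to watch is S5-O2, with O2-O7 beside it: 4% into the stretch of the path in which the bonds change, the electronic energy at B3LYP-D3(BJ)/def2-SVP in the gas phase stands at 9.4 kcal/mol above the complex of the two partners; S5-O2 is 2.46 Å long (bond order 0.08), H2-O4 is 1.82 Å long (0.08), O2-H2 is 0.99 Å long (0.76), O2-O7 is 1.46 Å long (0.89).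

Where does the transition state lie on the way of O2 from O7 to S5? The transition state comes at 37% of the stretch of the path in which the bonds change. For the transfer of O2 to S5, the calculation puts the climb at a 14.4 kcal/mol barrier in electronic energy above the complex of the two partners at B3LYP-D3(BJ)/def2-SVP in the gas phase. Right beside it, for the same transfer of O2, stands a 21.9 kcal/mol barrier in electronic energy above the complex of the two partners at ωB97M-V/def2-TZVP//B3LYP-D3(BJ)/def2-SVP in the gas phase.

Which of O2-O7 and S5-O2 has come further at the transition state? At the transition state, S5-O2 is less advanced than O2-O7.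

Now O2-O7 again, with S5-O2 and the two bonds to H2 beside it: 50% into the stretch of the path in which the bonds change, the electronic energy at B3LYP-D3(BJ)/def2-SVP in the gas phase stands at 13.2 kcal/mol above the complex of the two partners; S5-O2 is 2.01 Å long (bond order 0.45), H2-O4 is 1.74 Å long (0.12), O2-H2 is 1.01 Å long (0.73), O2-O7 is 1.92 Å long (0.37).

The point at 50% of that stretch is not the path's end: its energy stands 77.1 kcal/mol above the minimum at the product end of the path. The calculation gives a reaction energy that comes to -63.9 kcal/mol in electronic energy between the minima at the two ends of the path at B3LYP-D3(BJ)/def2-SVP in the gas phase.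

Do the bonds change together or one after the other? Along the path S5-O2 lags behind O2-O7, and along the path O2-H2 lags behind O2-O7. Along the path the bonds change in one stage.

And H2, passing from O2 to O4? Along the path O2-H2 and H2-O4 change together.

How far have the bonds moved at the transition state? At the transition state the four forming and breaking bonds stand, on average, at 22% of their change in bond order; under 40% counts as early and over 60% as late, so it is early; the per cent of the stretch measures something else, the place on the way. Oxidised sulfur needs a larger basis than def2-SVP. With the geometries unchanged, a better level, ωB97M-V/def2-TZVP, gives this step a reaction energy of -79.4 kcal/mol.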